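Before anything can be claimed, the drawing has to be read: `C1CC[S:3]CC1.C[CH:4](C)[F:8]>>C[CH:4](C)[S+:3]1CCCCC1.[F-:8]`.

The forecaster thought of fluoride as a small, hard anion and a poor leaving group. The step drawn here, read from left to right, is a bimolecular alkylation of a sulfide by an alkyl halide to a sulfonium salt. The roles need names: partner A is `C1CC[S:3]CC1`, which bears S3, and partner B is `C[CH:4](C)[F:8]`, which bears C4 and F8. Partner A is a saturated ring of six atoms. Partner B is neutral as well, and C4 bears two methyl groups beside F8. On the right-hand side the charges are formal and plain to see: S3 carries the positive one and the free fluoride the negative one. S3-C4 forms and C4-F8 breaks.

What has to be known, then? How far must the carbon-fluorine bond stretch, how close must the sulfur come, at what point on the way does the top of the path lie, and what does it cost to get there?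

The forecaster reasoned that the carbon-fluorine bond would resist breaking and would have to be stretched far before negative charge could settle on F8. It reasoned that a neutral sulfur would bond to C4 only as positive charge gathered on it. The forecaster judged that the sulfonium and fluoride pair was probably higher in energy than the separated reactants. The forecaster concluded that the transition state would be late, with the carbon-fluorine bond well beyond its midpoint and the sulfur-carbon bond already short. It reasoned that the same reluctant leaving group would also set the height of the barrier.

Those are claims, and each needs its number. Where does the bond under attack start? The reactant side has a C4-F8 distance of 1.43 Å at the reactant end of the path. The stretched bond shows a C4-F8 distance of 2.14 Å at the transition state. The forecast of 1.95 Å for C4-F8 was 0.19 Å too short.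

And what of the bond being made? The sulfonium cation supplies the yardstick, with an S3-C4 distance of 1.86 Å at the product end of the path. Against that stands an S3-C4 distance of 2.48 Å at the transition state. The forecast of 2.35 Å for S3-C4 was 0.13 Å too short, which counts as a hit.

A distance by itself leaves open how much of a bond is there, so a second measure is needed. By bond order is meant the Wiberg bond order in the IAO basis, by charge the IAO charge, at B3LYP-D3(BJ)/ma-def2-SVP (with p functions on hydrogen). The calculation assigns S3-C4 with a bond order of 0.40 at the transition state, beside C4-F8 with a bond order of 0.24. Those values mean little until each is set against the whole change the bond has to make. S3-C4 has made 44% of its change in bond order. C4-F8 has made 74% of its change in bond order. The two forming and breaking bonds have made 59% of their change in bond order on average. As to the character of this saddle point, the blind forecast that the transition state would be late does not hold: this is a central transition state. Is there any stop along the way? Along the path the bonds change in one stage.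

The price is the remaining question, and for that the terms must be fixed. Energies are given in electronic energy at B3LYP-D3(BJ)/def2-TZVP//B3LYP-D3(BJ)/ma-def2-SVP (with p functions on hydrogen) in a conductor-like polarizable continuum model of acetonitrile, unless something else is named, and a barrier is counted from the separated molecules; the geometries were optimised in that medium too.

Which of the two possible orbital pairings between the partners lies closer deserves a look before any cost is named. The gap from the HOMO of partner B to the LUMO of partner A at B3LYP-D3(BJ)/ma-def2-SVP (with p functions on hydrogen), 9.4 eV, is larger than the gap from the HOMO of partner A to the LUMO of partner B at B3LYP-D3(BJ)/ma-def2-SVP (with p functions on hydrogen), 6.5 eV.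

Next, who pays for the shape of the saddle point? Each partner has to be bent away from its relaxed form, and the two bills can be read apart. The electronic distortion energy of partner B at B3LYP-D3(BJ)/ma-def2-SVP (with p functions on hydrogen) in a conductor-like polarizable continuum model of acetonitrile, 41.6 kcal/mol, is larger than that of partner A, 5.0 kcal/mol.

Something comes back once the two distorted partners meet. The contact between them gives an electronic interaction energy of -13.9 kcal/mol between the two distorted partners at the transition state at B3LYP-D3(BJ)/ma-def2-SVP (with p functions on hydrogen) in a conductor-like polarizable continuum model of acetonitrile. The account can then be checked line by line: the 5.0 kcal/mol of electronic energy to distort partner A, the 41.6 kcal/mol of electronic energy to distort partner B and the electronic interaction energy of -13.9 kcal/mol between them add up to the barrier of 32.7 kcal/mol in electronic energy above the separated molecules at B3LYP-D3(BJ)/ma-def2-SVP (with p functions on hydrogen) in a conductor-like polarizable continuum model of acetonitrile.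

What lies at the far end of the step? The calculation arrives at a reaction energy of 21.2 kcal/mol in electronic energy between the separate, relaxed molecules of the two sides at B3LYP-D3(BJ)/def2-TZVP//B3LYP-D3(BJ)/ma-def2-SVP (with p functions on hydrogen) in a conductor-like polarizable continuum model of acetonitrile.

One figure remains, the one all of this was leading to. The optimised path yields a barrier in electronic energy above the separated molecules at B3LYP-D3(BJ)/def2-TZVP//B3LYP-D3(BJ)/ma-def2-SVP (with p functions on hydrogen) in a conductor-like polarizable continuum model of acetonitrile that comes to 35.5 kcal/mol. The blind forecast of 33.0 kcal/mol for the barrier in electronic energy above the separated molecules at B3LYP-D3(BJ)/def2-TZVP//B3LYP-D3(BJ)/ma-def2-SVP (with p functions on hydrogen) in a conductor-like polarizable continuum model of acetonitrile was 2.5 kcal/mol too low.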